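A: Read the two reactants as drawn, `CO[C:7](C)([OH:5])[NH:1][CH2:2]C` and `C[CH2:2][NH:1][C:7](C)(C)[OH:5]`. In both, C7 carries the hydroxyl oxygen O5, the nitrogen N1 and a methyl group, and N1 carries the ethyl group through C2. The fourth group on C7 is the one change: methoxy in one member, methyl in the other.

B: Then the varied group sits directly on a reacting atom. What has to happen to give the products?

A: For the methoxy member the whole step is `CO[C:7](C)([OH:5])[NH:1][CH2:2]C>>[H]/[N:1]=[C:7](/C)OC.C[CH2:2][OH:5]`. C2-O5 forms, C2-N1 breaks, C7-O5 breaks, and C7-N1 rises to a double bond. The reacting atoms N1, C2, O5 and C7 form a ring of four atoms at the transition state in both members.

B: My questions, then. How high is each barrier? What does the group on C7 do to the bond from C7 to O5, and to the charges on these two atoms?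

A: Energies need a convention: what follows is electronic energy at B3LYP-D3/TZVP in the gas phase wherever nothing else is named, with each barrier counted from the reactant as the data set optimised it on its own. The energies are the RGD1 data set's own, at B3LYP-D3/TZVP; the set assigned each saddle point to its reaction with a trained classifier and reports no path followed from any of them at a DFT level; bond orders and charges are ours, at B3LYP-D3(BJ)/def2-SVP on the data set's geometries. On the two barriers, from the methyl member to the methoxy member the barrier in electronic energy at B3LYP-D3/TZVP in the gas phase (above the reactant as the data set optimised it on its own) goes up by 1.5 kcal/mol, from 88.0 kcal/mol to 89.5 kcal/mol.

B: Now the transition states. The changed group stands on C7. I ask about its bond to O5.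

A: In the optimised structures, O5-C7 at the transition state of the methoxy member, 1.69 Å, is longer than C7-O5 at the transition state of the methyl member, 1.64 Å.

B: And the two bonds at C2, which is further from the varied group?

A: Before anything on charges or on how far a bond has changed, by bond order is meant the Wiberg bond order in the IAO basis, by charge the IAO charge, at B3LYP-D3(BJ)/def2-SVP on the data set's geometries. For the remaining quantities, the two members are about the same in the C2-O5 distance, the C2-N1 distance, the charge on C2 and the charge on N1, all at the transition state.

B: Which bond has changed further within each member?

A: For the methoxy member the analysis says that at the transition state of the methoxy member, C2-N1 is further along than O5-C7, and at the transition state of the methoxy member, C2-O5 is less advanced than C2-N1. Turning to the methyl member, at the transition state of the methyl member, C7-O5 is less advanced than C2-N1, and C2-N1 is further along than C2-O5 at the transition state of the methyl member. As to position, the transition state is central in both members.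

B: Where does each step come out in energy on the product side?

A: For the two product pairs, the reaction energy in electronic energy at B3LYP-D3/TZVP in the gas phase (between the molecules of the two sides, each as the data set optimised it on its own) for the methoxy member, 10.5 kcal/mol, is lower than that for the methyl member, 13.6 kcal/mol.

B: That leaves the charges. What sits on C7 itself?

A: On the carbon that bears the varied group, the charge on C7 at the transition state of the methyl member, 0.32 e, is more negative than that at the transition state of the methoxy member, 0.46 e.

B: And on the oxygen that is handed from C7 to C2?

A: For O5, the charge on O5 at the transition state of the methoxy member, -0.58 e, is more negative than that at the transition state of the methyl member, -0.53 e.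

B: Does the charge on O5 go along with the barrier in this pair?

A: In this pair the lower barrier in electronic energy at B3LYP-D3/TZVP in the gas phase goes with the less negative charge on O5 at the transition state.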